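Let us start with what the drawing shows. In `C1CC1[C:8]#[N+:1][O-:6]` the carbon C8 carries a cyclopropyl ring and is joined to N1, which bears a formal positive charge; O6 at the end bears the formal negative charge. In `O=C/[CH:9]=[CH:5]/C(F)(F)F` the double bond C5-C9 has a trifluoromethyl group on C5 and an aldehyde group on C9, and the two groups are drawn trans across it.

Now we bring the two molecules to each other and look at `O=C[C@@H:9]1[O:6][N:1]=[C:8](C2CC2)[C@H:5]1C(F)(F)F`. C8-C5 forms and O6-C9 forms, so the cyclopropyl-bearing carbon ends up next to the carbon with the trifluoromethyl group, and the oxygen ends up on the carbon with the aldehyde group. C8-N1 drops to a double bond, and C5-C9 drops to a single bond. At the saddle point the reacting atoms form a ring of five atoms, and the aldehyde's carbonyl group is s-cis to the reacting double bond C5-C9. The saddle point and the minima on both sides of it were optimised at B3LYP-D3(BJ)/def2-SVP in the gas phase; every other level is a single point on those geometries.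

What is open, then? How high is the climb from the two molecules to this saddle point? And what does the number become when we change the level and keep the structures?

We need a convention before any number goes on the board: energies are given in electronic energy at B3LYP-D3(BJ)/def2-SVP in the gas phase, unless something else is named, and a barrier is counted from the separated molecules.

For the climb at the geometry's own level we write down a barrier of 0.8 kcal/mol in electronic energy above the separated molecules at B3LYP-D3(BJ)/def2-SVP in the gas phase. With the same basis set and the other functional name, the single points give a barrier of 9.3 kcal/mol in electronic energy above the separated molecules at B3LYP/def2-SVP//B3LYP-D3(BJ)/def2-SVP in the gas phase. With the other basis set, the result is a barrier of 6.1 kcal/mol in electronic energy above the separated molecules at B3LYP-D3(BJ)/def2-TZVP//B3LYP-D3(BJ)/def2-SVP in the gas phase.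

The reaction energies get their own corner of the board. At the geometry's own level we have a reaction energy of -43.4 kcal/mol in electronic energy between the separate, relaxed molecules of the two sides at B3LYP-D3(BJ)/def2-SVP in the gas phase. Next to it stands a reaction energy of -35.5 kcal/mol in electronic energy between the separate, relaxed molecules of the two sides at B3LYP/def2-SVP//B3LYP-D3(BJ)/def2-SVP in the gas phase. The third entry is a reaction energy of -36.5 kcal/mol in electronic energy between the separate, relaxed molecules of the two sides at B3LYP-D3(BJ)/def2-TZVP//B3LYP-D3(BJ)/def2-SVP in the gas phase.

Now the shifts of the barrier against the geometry's own level, in the same order. Going from B3LYP-D3(BJ)/def2-SVP to B3LYP/def2-SVP//B3LYP-D3(BJ)/def2-SVP, in electronic energy in the gas phase, raises the barrier, counted from the separated molecules, by 8.5 kcal/mol. Going from B3LYP-D3(BJ)/def2-SVP to B3LYP-D3(BJ)/def2-TZVP//B3LYP-D3(BJ)/def2-SVP, in electronic energy in the gas phase, raises the barrier, counted from the separated molecules, by 5.3 kcal/mol. Outside that comparison, ωB97M-V/def2-TZVP, which benchmarks usually find more accurate, gives this step a reaction energy of -49.5 kcal/mol on the same geometries. ωB97M-V/def2-TZVP also gives this step a barrier of 6.7 kcal/mol, though it may overshoot there.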